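Look at what sits on the reacting atoms in this drawing: `COC(=O)O[C:3]1=[C:2](C(F)(F)F)[CH2:1][O:7][C:8](=O)[CH2:9]1>>COC(=O)O[C:3]([C:2](C(F)(F)F)=[CH2:1])=[CH2:9].O=[C:8]=[O:7]`.

As drawn, from left to right, this step is a retro-hetero-Diels-Alder loss of carbon dioxide from a 3,6-dihydro-2-pyranone to a diene.

On C3 sits an oxygen bearing a methoxycarbonyl group: a methyl carbonate. On C2 sits a trifluoromethyl group. C3 and C2 share the one carbon-carbon double bond of the ring. Each has a methylene carbon as its neighbour: C1 on the side of C2, C9 on the side of C3. C1 is bonded to the ring oxygen O7, and C9 is bonded to the carbonyl carbon C8. C8 bears three groups: O7, its carbonyl oxygen outside the ring, and C9. Counting round from C3 through C2, C1, O7, C8 and C9 gives a six-membered ring, closed as a cyclic ester.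

Two ring bonds break: C9-C8 and C1-O7. These two flank the O7-C8 bond, and the cut frees C8 with both of its oxygens. O7-C8 rises to a double bond, and C8 ends up with two double bonds to oxygen as carbon dioxide, `O=C=O`. In the four carbons that remain, C9-C3 rises to a double bond, C2-C1 rises to a double bond, and C3-C2 drops to a single bond. No bond appears between atoms that were unconnected in the reactant: each change is a break or a change of order. The methyl carbonate stays on C3 and the trifluoromethyl group stays on C2, with none of their own bonds changing. The methylene carbons keep their hydrogens, and no hydrogen shifts.

What is new in the diene `[CH2:9]=[C:3](OC(=O)OC)[C:2](=[CH2:1])C(F)(F)F` is an open chain with two double bonds, each ending in a methylene group, C9 at one end and C1 at the other.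

B3LYP-D3(BJ)/def2-SVP for energies, geometries and harmonic frequencies alike, an ideal gas at 298.15 K and 1 atm; in this class one molecule passes through the saddle point, and barriers count from the reactant at its lowest located minimum.

From electronic to Gibbs free energy a barrier adds three changes: zero-point energy, thermal enthalpy, and entropy times minus the temperature.

The barrier goes from 39.2 kcal/mol in electronic energy to 37.7 kcal/mol in free energy: by -1.5 kcal/mol.

491 reactions counted for the class: a median correction of -2.2 kcal/mol, four in five between -2.9 kcal/mol and -1.4 kcal/mol; here it lies inside that range.

For a further reaction of the class: its electronic barrier less 2.2 kcal/mol, margin 0.8 kcal/mol: enough in at least four of five counted reactions.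

39.2 kcal/mol less 2.2 kcal/mol leaves 37.0 kcal/mol; computed: 37.7 kcal/mol; the gap, 0.7 kcal/mol, lies inside the margin.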